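`C[Si](C)(C)C[C:3](=O)[O:8]/[CH:5]=[CH:7]\[CH:1]=[N:9]\C>>C[Si](C)(C)C[C:3](=O)[N:9](C)/[CH:1]=[CH:7]\[CH:5]=[O:8]`

`C/[N:9]=[CH:1]/[CH:7]=[CH:5]\[O:8][C:3](=O)C1OCCO1>>C[N:9](/[CH:1]=[CH:7]\[CH:5]=[O:8])[C:3](=O)C1OCCO1`

One class holds both reactions shown: taken from left to right as drawn, either one is a 1,5-shift of an acyl group from oxygen to nitrogen.

The single change between the two structures is one group. In the (trimethylsilyl)methyl member that group is a methylene carbon carrying a trimethylsilyl group; in the 1,3-dioxolan-2-yl member it is a saturated five-membered ring of three carbon and two oxygen atoms, attached through the ring carbon that stands between the two ring oxygens. Each left-hand side is an ester: its carbonyl carbon C3 is bonded to O8, and O8 bears the chain of C5, C7, C1 and the imine nitrogen N9, which carries a methyl group. C7-C5 and N9-C1 are double bonds on this side. Each right-hand side is an amide and an aldehyde: C3 is bonded to N9, and the chain of N9, C1, C7 and C5 ends in a carbonyl group with O8 as its oxygen. In both reactions N9-C3 is the new bond and O8-C3 is lost. C1-C7 and C5-O8 each rise to a double bond, while N9-C1 and C7-C5 each drop to a single bond. On both sides the changed group sits on C3, the atom shared by N9-C3 and O8-C3.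

Both reaction energies are defined alike: the difference between the reactant and the product, each at its lowest located minimum, with the left-hand side subtracted; reaction energies are ranked with their signs, the more negative being the lower, and not ranked at 1.0 kcal/mol or less apart; the structures of reactants and products were optimised once, at B3LYP-D3(BJ)/def2-SVP, and both levels use them; gas phase and electronic energy are common to the four reaction energies. At B3LYP/def2-SVP the (trimethylsilyl)methyl member shows a reaction energy of -2.6 kcal/mol, the 1,3-dioxolan-2-yl member one of -7.9 kcal/mol: a difference of 5.3 kcal/mol, and the 1,3-dioxolan-2-yl member lies lower. The (trimethylsilyl)methyl member has a reaction energy of -6.1 kcal/mol at B3LYP-D3(BJ)/def2-SVP, the 1,3-dioxolan-2-yl member one of -8.6 kcal/mol, so that the 1,3-dioxolan-2-yl member lies 2.5 kcal/mol lower. The difference, the 1,3-dioxolan-2-yl member's reaction energy less the (trimethylsilyl)methyl member's, is what a formal exchange would cost or give: the 1,3-dioxolan-2-yl member's reaction forwards together with the (trimethylsilyl)methyl member's backwards. The (trimethylsilyl)methyl member's reaction energy shifts by -3.5 kcal/mol between B3LYP/def2-SVP and B3LYP-D3(BJ)/def2-SVP; the 1,3-dioxolan-2-yl member's shifts by -0.7 kcal/mol; the difference between the two changes by 2.8 kcal/mol, from -5.3 kcal/mol to -2.5 kcal/mol. Within the class (170 counted pairs from 149 reactions), a reaction energy shifts by 2.9 kcal/mol in the median, a difference by 0.6 kcal/mol (sizes only); eight in ten differences change by 2.2 kcal/mol at most; a lower member is named at B3LYP/def2-SVP in 112 pairs; at B3LYP-D3(BJ)/def2-SVP that member stays lower in 101, gives way in none, and the call is too close in 11; this pair is part of that count. If the pair is a new one of this class, carry the difference at B3LYP/def2-SVP over unchanged; eight times out of ten the difference at B3LYP-D3(BJ)/def2-SVP lies within 2.2 kcal/mol of that; of the 112 ranked pairs the ranking survives in 101; single reaction energies are shifted at least twice as much, 2.9 kcal/mol against 0.6 kcal/mol in the median; the counts compare one setting with the other and give no verdict on either level. The rule, applied to this pair, misses by 2.8 kcal/mol, outside the 2.2 kcal/mol allowed; the ranking is the same both times: the 1,3-dioxolan-2-yl member lies lower at B3LYP/def2-SVP and at B3LYP-D3(BJ)/def2-SVP.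

How often such an estimate holds was counted on some computed cases of the class; for further cases it may hold less often.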